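Bonds made and broken, by atom label, start from this drawing: `C[C:6](C)=[O+:8][O-:7].CCCCC[SH:1]>>CCCCC[S:1][C:6](C)(C)[O:8][OH:7]`. As drawn, from left to right, this step is an addition of the S-H bond of a single thiol molecule across a carbonyl oxide, computed in the gas phase.

On the left, the carbonyl oxide is a chain of three heavy atoms: C6, O8, O7. C6 carries two methyl groups and a double bond to O8. O8 bears the formal plus charge and a single bond to O7, which bears the formal minus charge. The thiol is a straight pentyl chain ending in S1, with H1 on S1. On the right stands one molecule, a hydroperoxide. C6-S1 is a new bond, joining the sulfur to the carbon of the oxide, and O7-H1 is a new bond at the terminal oxygen. S1-H1 is lost: H1 passes from S1 to O7. C6-O8 drops to a single bond. In the product, C6 has four single bonds, to S1, to O8 and to the two methyl carbons. S1 links the pentyl chain to C6. O8 stands between C6 and O7, and O7 ends in H1. The formal charges on O8 and O7 are gone from the drawing, and the product is neutral at every atom.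

The energies are electronic, in the gas phase; by reaction energy is meant the difference between the separate, relaxed molecules of the two sides; the geometries come from B3LYP-D3(BJ)/def2-SVP and stay the same at both levels. From M06-2X/def2-TZVP to ωB97M-V/def2-TZVP this step's reaction energy goes from -43.6 kcal/mol to -42.5 kcal/mol; the shift is +1.1 kcal/mol. Over 92 counted steps of this class, shifts run from +0.7 kcal/mol to +1.2 kcal/mol in eight cases of ten, with a median of +0.9 kcal/mol; this step is among those counted and lies inside that span. Given a further step of the class, its reaction energy at M06-2X/def2-TZVP plus 0.9 kcal/mol stands for the one at ωB97M-V/def2-TZVP, with a margin of 0.3 kcal/mol, that span's farthest reach from its median; such a margin covers the move from one level to the other and says nothing of the error left at the second. For this step the rule yields -43.6 kcal/mol plus 0.9 kcal/mol, that is -42.7 kcal/mol, against -42.5 kcal/mol at ωB97M-V/def2-TZVP, 0.2 kcal/mol away, inside the margin; if the 0.9 kcal/mol is left out, the gap comes to 1.1 kcal/mol.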